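Reading `[CH3:4][OH:1].C[C:7](C)=[N:8]C1CCCC1>>[CH2:4]=[O:1].C[CH:7](C)[NH:8]C1CCCC1`, the bonds to be made are H4-C7 and H1-N8, and the bonds to be broken are H4-C4 and O1-H1. The step drawn here, read from left to right, is an uncatalysed transfer of two hydrogens from an alcohol to an imine. The alcohol is methanol, `[CH3:4][OH:1]`: its one carbon, C4, bears three hydrogens, one of them H4, and is joined to O1, which bears H1. The imine is `C[C:7](C)=[N:8]C1CCCC1`. Its carbon C7 has no hydrogen and carries two methyl groups, and a double bond joins it to N8. N8 has no hydrogen either, and its one substituent is a cyclopentyl group, a saturated ring of five carbons attached through one ring carbon. No bond of that ring is among those that change, and the two methyl groups on C7 keep their bonds as well. The two hydrogens that travel start on different atoms of methanol and end on different atoms of the imine. H4 goes from C4 to C7, carbon to carbon. H1 goes from O1 to N8, oxygen to nitrogen. C4-O1 rises to a double bond, and C7-N8 drops to a single bond. No carbon-carbon bond is made or broken, and there are two molecules on each side of the arrow. The products are formaldehyde, `[CH2:4]=[O:1]`, where C4 now bears two hydrogens and O1 bears none, and the amine `C[CH:7](C)[NH:8]C1CCCC1`, where C7 now bears the former H4 beside its two methyl groups and N8 bears the former H1 beside the cyclopentyl group. Barriers from the separated molecules, in electronic energy, in the gas phase, on geometries optimised at B3LYP-D3(BJ)/def2-SVP. -0.3 kcal/mol: by so much this step's barrier moves from M06-2X/def2-TZVP, 28.5 kcal/mol, to ωB97M-V/def2-TZVP, 28.2 kcal/mol. For that change the class's median is -0.2 kcal/mol over 76 steps computed alike; eight of ten lie between -0.6 kcal/mol and +0.1 kcal/mol; this step lies inside that span. A small median move, -0.2 kcal/mol: what counts on a next step of this class computed alike is the allowance, 0.4 kcal/mol around the barrier at M06-2X/def2-TZVP with the median added: it held in eight of ten or more of these steps. For this step too the sum came within the allowance: 28.3 kcal/mol, 0.1 kcal/mol from its barrier at ωB97M-V/def2-TZVP; with nothing added the two barriers lie 0.3 kcal/mol apart; this step is itself among the 76 steps counted.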